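`CC(C)/[CH:6]=[CH:2]\C.C[C:4](=[O:10])[O:9][OH:8]`

Start with what sits on the atoms that will react. C2 carries a methyl group and C6 carries an isopropyl group, and these two carbons share the double bond of the alkene. In the peracid, O8 carries H8 and is bonded to O9, and O9 is bonded to C4, which bears a methyl group and the carbonyl oxygen O10. You can see all of this in the step as drawn: `CC(C)/[CH:6]=[CH:2]\C.C[C:4](=[O:10])[O:9][OH:8]>>CC(C)[C@@H:6]1[C@H:2](C)[O:8]1.C[C:4]([OH:10])=[O:9]`. The step drawn here, read from left to right, is an epoxidation of an alkene by a peracid (the Prilezhaev reaction). Read across the arrow and you find that C2-O8, C6-O8 and H8-O10 form while O8-H8 and O8-O9 break.

What should you expect from these structures? The forecaster pictured the alkene pi bond, the peroxide and the carbonyl group all engaged at once. It reasoned that everything would pass through a single cyclic arrangement with one transition state, and that no intermediate shelf would appear afterward. The forecaster thought that the methyl and isopropyl groups would raise the energy of the pi bond and make the alkene a better partner for the electrophilic oxygen. It judged the barrier from those two alkyl donors. The forecaster expected a stretched O8-O9 at the saddle point, and H8 should by then have only begun its shift. It reasoned that the developing negative charge on O9 should pull the hydrogen across. The hydrogen should finish its motion after the saddle point, so O8-O9 should change earlier. The forecaster reasoned that the two new carbon-oxygen bonds would still be long at the saddle point. It concluded that the transition state would lie early.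

Now you can follow the path itself. Unless the sentence names something else, read every energy as electronic energy at B3LYP-D3(BJ)/def2-SVP in the gas phase and every barrier as measured from the complex of the two partners. Bond orders are Wiberg bond orders in the IAO basis and charges are IAO charges.

Where does the transition state lie? The transition state is reached at 37% of the stretch of the path in which the bonds change. The blind forecast that the transition state would be early holds: at the transition state the several forming and breaking bonds stand, on average, at 26% of their change in bond order; under 40% counts as early and over 60% as late, so it is early; the per cent of the stretch measures something else, the place on the way. As for the alkene carbons, at the transition state, C6-O8 and C2-O8 are about equally far along.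

How high is the climb? The calculation gives a 25.8 kcal/mol barrier at ωB97M-V/def2-TZVP//B3LYP-D3(BJ)/def2-SVP in the gas phase, in electronic energy, above the complex of the two partners. Beside it stands a 17.0 kcal/mol barrier at B3LYP-D3(BJ)/def2-SVP in the gas phase, in electronic energy, above the complex of the two partners. The blind forecast of 15.0 kcal/mol for the barrier in electronic energy above the complex of the two partners at B3LYP-D3(BJ)/def2-SVP in the gas phase was 2.0 kcal/mol too low, which counts as a hit.

Turn now to C2-O8, C6-O8 and O8-O9. At 48% of the stretch of the path in which the bonds change, the electronic energy at B3LYP-D3(BJ)/def2-SVP in the gas phase is 15.8 kcal/mol above the complex of the two partners, with C2-O8 at 2.03 Å (bond order 0.38), C6-O8 at 1.97 Å (0.41), H8-O10 at 1.59 Å (0.18), O8-H8 at 1.02 Å (0.69), O8-O9 at 1.94 Å (0.39).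

Do the bonds change together or one after the other? O8-O9 reaches half of its change at 40% of the stretch of the path in which the bonds change, and O8-H8 reaches half of its change at 83% of that stretch. The blind forecast that O8-O9 would change before O8-H8 along the path holds: along the path O8-O9 changes before O8-H8. For H8, along the path H8-O10 and O8-H8 change together.

Then H8 is the atom to watch, between O8 and O10. At 99% of the stretch of the path in which the bonds change, the electronic energy at B3LYP-D3(BJ)/def2-SVP in the gas phase is 32.5 kcal/mol below the complex of the two partners, with C2-O8 at 1.60 Å (bond order 0.84), C6-O8 at 1.55 Å (0.86), H8-O10 at 1.01 Å (0.69), O8-H8 at 1.58 Å (0.17), O8-O9 at 2.34 Å (0.02).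

The path goes on beyond the point at 99% of that stretch: the energy there is still 24.6 kcal/mol above the minimum at the product end of the path. The step has a reaction energy of -57.1 kcal/mol at B3LYP-D3(BJ)/def2-SVP in the gas phase, in electronic energy, between the minima at the two ends of the path. The blind forecast that the path would run in one stage holds: the path runs in one stage.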